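`N#CC[C@@H:8]1[CH:9]=[CH:3][O:4]1`

The reactant holds a four-membered ring of one oxygen and three carbons. O4 is bonded to C3 and to C8, and C3 is joined to C9 by the double bond of the ring, with one hydrogen on each of these two carbons. C8 is bonded to C9 and to O4 and is the saturated carbon of the ring. It is also the stereocentre, with one hydrogen and a cyanomethyl group on it. The methylene end of that group stands directly on C8, and the cyano group stands on the methylene.

The step as drawn runs `N#CC[C@@H:8]1[CH:9]=[CH:3][O:4]1>>N#CC/[CH:8]=[CH:9]/[CH:3]=[O:4]`. As drawn, from left to right, this step is a four-electron ring opening of a 2H-oxete.

Set side by side, the two structures name the bonds involved. O4-C8 breaks, and no bond forms between atoms that were apart. O4-C3 rises to a double bond, and O4 is then the oxygen of an aldehyde group on C3. C9-C8 rises to a double bond, and C3-C9 drops to a single bond. The product is an open chain with no ring and no stereocentre: the cyano group, the methylene, the carbon-carbon double bond between C8 and C9 and the aldehyde group stand in a row, and that double bond is drawn trans. The cyanomethyl group is the same on both sides of the drawing, still bonded to C8.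

How high does the energy stand on the way between these two structures, and how far does O4-C8 stretch? What follows is electronic energy at B3LYP-D3(BJ)/def2-SVP in the gas phase wherever nothing else is named, with each barrier counted from the minimum at the reactant end of the path. Bond orders are Wiberg bond orders in the IAO basis. The bond to look at is O4-C8: 6% into the stretch of the path in which the bonds change, the electronic energy at B3LYP-D3(BJ)/def2-SVP in the gas phase stands at 13.5 kcal/mol above the minimum at the reactant end of the path; O4-C8 is 1.65 Å long (bond order 0.85).

Where does the transition state lie? The transition state lies at 51% of the stretch of the path in which the bonds change. Judged by how far the bond changes have come, the transition state is central. How high is it? The calculation finds a barrier in electronic energy above the minimum at the reactant end of the path at B3LYP-D3(BJ)/def2-SVP in the gas phase that comes to 24.9 kcal/mol. Beside it stands a barrier in electronic energy above the minimum at the reactant end of the path at ωB97M-V/def2-TZVP//B3LYP-D3(BJ)/def2-SVP in the gas phase that comes to 27.7 kcal/mol.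

How many stages does the path have? The path has a single stage. At what point is the breaking bond O4-C8 half changed? O4-C8 is half changed at 54% of the stretch of the path in which the bonds change.

Again the bond to look at is O4-C8: 97% into the stretch of the path in which the bonds change, the electronic energy at B3LYP-D3(BJ)/def2-SVP in the gas phase stands at 10.3 kcal/mol above the minimum at the reactant end of the path; O4-C8 is 2.25 Å long (bond order 0.13). At 97% of that stretch the path is not yet at its end: the energy there lies 38.1 kcal/mol above the minimum at the product end of the path. The step has a reaction energy in electronic energy between the minima at the two ends of the path at B3LYP-D3(BJ)/def2-SVP in the gas phase that comes to -27.8 kcal/mol.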